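Read the drawing for the groups at the reacting atoms: `C/[N:8]=[CH:6]/[C:4](C(=O)C(F)(F)F)=[C:9](/C)[CH3:3]>>C[NH:8]/[CH:6]=[C:4](/C(=O)C(F)(F)F)[C:9](C)=[CH2:3]`.

As drawn, from left to right, this step is a [1,5] sigmatropic shift of hydrogen from a methyl group, cis to the imine carbon and facing the lone pair of nitrogen, to the nitrogen of a 1-azadiene, giving a dienamine.

The reactant is one open chain, with a double bond between N8 and C6, a single bond between C6 and C4, and a double bond between C4 and C9. N8 bears a methyl group, and C6 bears one hydrogen. C4 bears a trifluoroacetyl group, a ketone carbonyl carrying a trifluoromethyl group. C9 bears two methyl groups, and the carbon of one of them is C3, the atom that holds H3. C3 and N8 stand at the two ends of a stretch of five atoms, which runs C3, C9, C4, C6, N8. The product is the dienamine, again one open chain of the same atoms, with a hydrogen on N8 and a methylene end at C3. One new bond stands on the product side, H3-N8, and one is gone, H3-C3. Along the stretch, C6-N8 drops to a single bond, C4-C6 rises to a double bond, C9-C4 drops to a single bond, and C3-C9 rises to a double bond. N8 carries no hydrogen in the reactant and one in the product, while C3 carries three in the reactant and two in the product.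

For both reaction energies the reactant side's energy is taken off the product side's: a difference between the reactant and the product, each at its lowest located minimum; the level is B3LYP-D3(BJ)/def2-SVP in the gas phase, for geometries and harmonic frequencies too; the class is one in which one molecule becomes another. The electronic reaction energy of this step, -7.5 kcal/mol, becomes -6.6 kcal/mol with zero-point energy: the correction amounts to +0.9 kcal/mol. With the count of molecules unchanged no vibration is won from free motion or lost to it; each vibration holds zero-point energy even at absolute zero, and the correction comes from how stiff the vibrations are on either side. For the 14,077 computed steps of whatever class in which one molecule becomes another, the largest with 26 non-hydrogen atoms, around a median of 0.0 kcal/mol, four in five of the corrections lie from -0.9 kcal/mol to +1.8 kcal/mol; a step of an unknown class can go by its electronic reaction energy alone, give or take 1.8 kcal/mol. In this class by itself 71 steps are counted: a median correction of +0.9 kcal/mol, with four in five from +0.8 kcal/mol to +1.2 kcal/mol; the step told here stands inside that range. The reaction energy with zero-point energy of a further step of this class is estimated by its electronic reaction energy plus 0.9 kcal/mol, the margin being 0.3 kcal/mol (how far that range reaches from its median); a margin here is on the correction alone, not on the reaction energy's own accuracy. On this step the coarser rule adds nothing: -7.5 kcal/mol against -6.6 kcal/mol computed, 0.9 kcal/mol apart, inside the coarser rule's margin of 1.8 kcal/mol. With the class's median, -7.5 kcal/mol plus 0.9 kcal/mol, the estimate for this step, -6.6 kcal/mol, meets the computed value to the tenth; here the class's rule comes nearer.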